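The methyl member: `C/[CH:7]=[CH:6]/[CH2:8][Si:1](F)(F)F>>C[C@H:7]([CH:6]=[CH2:8])[Si:1](F)(F)F`

The 3-pyridyl member: `F[Si:1](F)(F)[CH2:8]/[CH:6]=[CH:7]/c1cccnc1>>F[Si:1](F)(F)[C@@H:7](c1cccnc1)[CH:6]=[CH2:8]`

The two reactions drawn here belong to one class: read from left to right, each is a 1,3-silyl shift of an allylsilane.

Both reactions share one core: a silicon atom, Si1, carries three fluorines and is joined to the methylene carbon C8. C8 is bonded to C6, and C6 is double-bonded to C7. The silicon changes ends on this three-carbon chain. Si1-C7 forms and Si1-C8 breaks. The double bond shifts along the chain as well: C6-C7 drops to a single bond and C8-C6 rises to a double bond.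

The one group that is changed is the group on C7. The methyl member has a methyl group there. The 3-pyridyl member has a pyridine ring there, joined to C7 through a ring carbon. This group therefore sits directly on a reacting atom, the carbon that takes up the silicon. No bond to the group forms or breaks in either reaction.

Each product is a terminal alkene with a methylene end at C8. Its C7 is a stereocentre that carries one hydrogen, the trifluorosilyl group, the vinyl group made of C6 and C8, and the methyl group or the pyridine ring of its member.

A gap is called only where it is larger than 1.0 kcal/mol; the numbers compared are electronic energies in the gas phase; the geometries come from B3LYP-D3(BJ)/def2-SVP for both levels; the two barriers have one kind of zero: the reactant at its lowest located minimum. At B3LYP/def2-SVP one finds a barrier of 48.5 kcal/mol for the methyl member and of 49.6 kcal/mol for the 3-pyridyl member: the two lie 1.1 kcal/mol apart, and the methyl member has the lower barrier. At B3LYP-D3(BJ)/def2-SVP, the methyl member has a barrier of 47.1 kcal/mol and the 3-pyridyl member one of 47.6 kcal/mol; the gap, 0.5 kcal/mol, is too close to call. From B3LYP/def2-SVP to B3LYP-D3(BJ)/def2-SVP the methyl member's barrier moves by -1.4 kcal/mol and the 3-pyridyl member's by -2.0 kcal/mol; the gap between the two, counted as the 3-pyridyl member's barrier less the methyl member's, changes from +1.1 kcal/mol to +0.5 kcal/mol, by 0.6 kcal/mol. Across 245 counted pairs of 186 reactions in this class, 2.0 kcal/mol is the median size of a barrier's move and 0.4 kcal/mol that of a gap's; eight of ten gaps move by 0.8 kcal/mol or less; counted over the 158 pairs whose gap is called at B3LYP/def2-SVP: the same order at B3LYP-D3(BJ)/def2-SVP in 145, the other order in none, too close to call in 13; this pair is among those counted. As for a further pair of this class, take the gap at B3LYP/def2-SVP as the estimate of the gap at B3LYP-D3(BJ)/def2-SVP, usually to within 0.8 kcal/mol; against a gap's 0.4 kcal/mol, a barrier's own median move is 2.0 kcal/mol: twice as much or more; what is counted is how the change of level carries through a pair, not the error of either level. With 0.6 kcal/mol, the move of this pair's gap lies within the 0.8 kcal/mol that eight of ten keep; the order of the two is called at B3LYP/def2-SVP and too close to call at B3LYP-D3(BJ)/def2-SVP.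

How often such an estimate holds was counted on some computed cases of the class; for further cases it may hold less often.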